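Notes to self on one change in a cycloaddition. The dipole is `[O-:2][N+:1]#[C:3]c1ccccc1Cl`: an ortho-chloro aryl ring sits on C3, C3 is bonded to N1, and N1 is bonded to O2. The alkyne partner is `[CH:7]#[C:9]C(F)(F)F` in the trifluoromethyl member and `[CH:7]#[C:9]C` in the methyl member. In both, C7 is the terminal carbon and carries a hydrogen, while C9 carries the group that varies. As drawn, the trifluoromethyl reaction is `Clc1ccccc1[C:3]#[N+:1][O-:2].FC(F)(F)[C:9]#[CH:7]>>FC(F)(F)[c:9]1[o:2][n:1][c:3](-c2ccccc2Cl)[cH:7]1` and the methyl reaction is `Clc1ccccc1[C:3]#[N+:1][O-:2].C[C:9]#[CH:7]>>C[c:9]1[o:2][n:1][c:3](-c2ccccc2Cl)[cH:7]1`. Two bonds form, C3-C7 and O2-C9, and these close the five-membered ring of the product. The varied group sits directly on C9, a reacting atom, where the new bond to O2 forms.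

What would the structures alone suggest? The forecaster reasoned that a nitrile oxide should respond to both kinds of partner but more strongly to acceptors. It thought the trifluoromethyl group would pull both frontier orbitals of the alkyne down and tighten the gap to the filled orbital of the dipole. The methyl group was thought to be a weak donor with a small effect on a triple bond. The forecaster argued that the electron-poor alkyne would also bend more easily. The size of the trifluoromethyl group on C9 was expected to carry only a minor penalty. The forecaster concluded that the trifluoromethyl member would have the lower barrier by a moderate margin.

Unless something else is named, an energy here is an electronic energy at ωB97M-V/def2-TZVP on geometries from B3LYP-D3(BJ)/def2-SVP in the gas phase and a barrier is counted from the separated molecules. The blind forecast that the trifluoromethyl member would have the lower barrier holds: the barrier in electronic energy above the separated molecules at ωB97M-V/def2-TZVP//B3LYP-D3(BJ)/def2-SVP in the gas phase for the trifluoromethyl member, 13.1 kcal/mol, is lower than that for the methyl member, 15.1 kcal/mol. On the size of the gap, the blind forecast of 2.0 kcal/mol for the gap by which the trifluoromethyl member would lie below the other, both barriers taken in electronic energy above the separated molecules at ωB97M-V/def2-TZVP//B3LYP-D3(BJ)/def2-SVP in the gas phase, came out exactly right, which counts as a hit. Going from the trifluoromethyl group to the methyl group, the barrier in electronic energy above the separated molecules at ωB97M-V/def2-TZVP//B3LYP-D3(BJ)/def2-SVP in the gas phase of the methyl member lies 2.0 kcal/mol above that of the trifluoromethyl member. At the geometry level, the barrier in electronic energy above the separated molecules at B3LYP-D3(BJ)/def2-SVP in the gas phase for the methyl member, 11.1 kcal/mol, is higher than that for the trifluoromethyl member, 9.4 kcal/mol. At the product end of the path, the reaction energy in electronic energy between the separate, relaxed molecules of the two sides at ωB97M-V/def2-TZVP//B3LYP-D3(BJ)/def2-SVP in the gas phase for the trifluoromethyl member, -85.8 kcal/mol, is lower than that for the methyl member, -84.5 kcal/mol.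

Now the two transition states. The charges are IAO charges and the bond orders are of Wiberg's kind, in the IAO basis, at B3LYP-D3(BJ)/def2-SVP. The transition state is early in both members. The bonds to ask about are O2-C9, where the group sits, then C3-C7. The two members are about the same in the share of its change in bond order that C3-C7 has made, the share of its change in bond order that O2-C9 has made and the charge on C3, all at the transition state.

That leaves the charges on the remaining reacting atoms. Start with the atom that bears the group: the charge on C9 at the transition state of the trifluoromethyl member, -0.06 e, is more negative than that at the transition state of the methyl member, 0.03 e. At the other end of that forming bond, the charge on O2 at the transition state of the trifluoromethyl member, -0.27 e, is more positive than that at the transition state of the methyl member, -0.31 e. Then comes the terminal alkyne carbon, the one that carries the hydrogen and bonds to C3 in the product. There, the charge on C7 at the transition state of the methyl member, -0.26 e, is more negative than that at the transition state of the trifluoromethyl member, -0.19 e.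

Does the charge on C7 at the transition state go along with the barrier in this pair?

In this pair the lower barrier in electronic energy above the separated molecules at ωB97M-V/def2-TZVP//B3LYP-D3(BJ)/def2-SVP in the gas phase goes with the less negative charge on C7 at the transition state.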